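An imidazole ring and a chlorinated benzene ring sit at the two ends of the moving part in this molecule: `s1c(NS(=O)(=O)c2cc([c:7](cc2)O[c:3]2ccc(Cl)[cH:9][c:4]2-[c:5]2[n:6]cc[n:1]2[CH3:8])C#N)ncc1`. The chlorine sits on the ring carbon bonded to C9. Of the four atoms beside the axis, N6 is bare, N1 bears a methyl group, C9 bears a hydrogen and C3 bears an ether oxygen. The oxygen on C3 leads on to C7 of a second benzene ring, which carries a nitrile group on the carbon beside C7 and, across the ring from C7, a sulfonyl group whose nitrogen is bonded to a thiazole ring. The motion is a rotation around the bond between two aromatic rings, by way of the flat form. The drawing gives the connections and leaves the path open. Energies and structures rest on a neural network potential named OrbMol v2. Several questions follow from the drawing. Which atoms meet as the rings pass, and how far does each ring turn against the other? How near do the atoms come on each edge? Does the axis stretch, and does the angle at C5 open? How high is the saddle, and where does the final form lie against the start?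

In the flat form N1 lines up with C9, and N6 with C3. The twist of one ring against the other moves from about 65° through 1° in the transition structure to about 55°. At the saddle point the dihedral angle N1-C5-C4-C3 comes to -179°. The contacts come next. On the edge where N1 faces C9, the closest contact at the transition state is H8···H9 at 2.07 Å. At the transition state, where N6 meets C3, N6···C7 is down to 2.70 Å. The frame around the axis completes the geometry. C5-C4 goes from 1.48 Å in the form it leaves to 1.48 Å at the transition state and to 1.47 Å in the form it reaches. The angle N1-C5-C4 is 123° in the form it leaves, 127° at the transition state and 123° in the form it reaches. The potential was built to copy ωB97M-V/def2-TZVPD. The energies belong to these same three points. Barriers count from the first minimum, in gas-phase electronic energy. The path crosses a saddle point 9.8 kcal/mol above the start. The path began from one starting conformer. Counted from the start, the final form is 4.3 kcal/mol higher. The same crossing presents a barrier of 5.5 kcal/mol for the way back. The passage with N1 facing C3 was not computed.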